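Start with what sits on the reacting atoms. The starting material `C[c:7]1[nH][c:1](O)[c:6](C)[c:5]1N` is a five-membered ring of four carbons and one nitrogen that carries a hydrogen. C1 and C7 are the two carbons on either side of that nitrogen. C1 bears the hydroxyl group and C7 bears a methyl group. The other two ring carbons are C5, with the amino group, and C6, with the second methyl group. In the product `C[C:6]1=[C:5](N)[C@@:7]2(C)N[C@@:1]12O` a new bond C1-C7 forms across the ring. No bond is broken as drawn. C1, C7 and the nitrogen then make up a three-membered ring, while C1, C7, C5 and C6 make up a four-membered ring, and the two rings share the new bond. The one double bond drawn in the product lies between C5 and C6.

What would one expect from these drawings alone? The forecaster reasoned that the cost should lie in giving up the delocalized ring and building two small rings at once. It thought that the groups on the ring would give only slight relief. The forecaster judged the barrier from the usual scale of such ring-to-bicycle isomerizations and expected the ring at hand to have less delocalization to give up. The forecaster held that the product would sit well above the reactant, so the transition state should already have the new bond largely made. The forecaster pictured a single event, the ring closure, and expected one transition state.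

Two conventions are needed for following the path: energies are given in electronic energy at B3LYP-D3(BJ)/def2-SVP in the gas phase, unless something else is named, and a barrier is counted from the minimum at the reactant end of the path, and by bond order is meant the Wiberg bond order in the IAO basis.

The thing to watch is the distance between C1 and C7 across the ring. On the way to the top, 26% into the stretch of the path in which the bonds change, the electronic energy at B3LYP-D3(BJ)/def2-SVP in the gas phase stands at 84.4 kcal/mol above the minimum at the reactant end of the path; C1-C7 is 1.97 Å long (bond order 0.35). The calculation gives a barrier of 84.6 kcal/mol in electronic energy above the minimum at the reactant end of the path at B3LYP-D3(BJ)/def2-SVP in the gas phase. A single-point check on the same geometry gives a barrier of 82.6 kcal/mol in electronic energy above the minimum at the reactant end of the path at ωB97M-V/def2-TZVP//B3LYP-D3(BJ)/def2-SVP in the gas phase. On the height of the climb, the blind forecast of 75.0 kcal/mol for the barrier in electronic energy above the minimum at the reactant end of the path at B3LYP-D3(BJ)/def2-SVP in the gas phase came out 9.6 kcal/mol too low.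

Where on the path does that summit stand? The calculation shows that the transition state lies at 32% of the stretch of the path in which the bonds change. On the position, the blind forecast that the transition state would be late does not hold: judged by how far the bond changes have come, the transition state is early.

Next look at the same two carbons at the product end, where the small rings are drawn closed. There, 99% into the stretch of the path in which the bonds change, the electronic energy at B3LYP-D3(BJ)/def2-SVP in the gas phase stands at 72.6 kcal/mol above the minimum at the reactant end of the path; C1-C7 is 1.50 Å long (bond order 0.86).

What remains is the shape of the path. On this, the blind forecast that the path would run in one stage holds: the path has a single stage.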